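`CC(C)(C)[C@@:7]1(C)[C:1](C)=[CH:5][C:2]1=O`

C2-C7 is the bond that has to break in `CC(C)(C)[C@@:7]1(C)[C:1](C)=[CH:5][C:2]1=O>>CC(C)(C)/[C:7](C)=[C:1](/C)[CH:5]=[C:2]=O`, and every atom pair bonded in the product is already bonded in the reactant.

The step drawn here, read from left to right, is an electrocyclic ring opening of a cyclobutenone to a vinylketene.

What stands on the left? The reactant is a cyclobutenone, a ring of four carbons holding one ketone and one carbon-carbon double bond. C2 carries the ketone oxygen, C5 carries one hydrogen, and C1 bears a methyl group and is double-bonded to C5. C7 closes the ring between C1 and C2; it bears a methyl group and a tert-butyl group and is drawn as a stereocentre.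

What stands on the right? The product is an open chain that runs from C7 through C1 and C5 to C2 and ends in the ketene oxygen.

How do the other bonds of that chain change? C1-C7 rises to a double bond. C5-C1 drops to a single bond. C2-C5 rises to a double bond, and C2 then carries two double bonds, one to C5 and one to oxygen.

What sits at the new alkene? As drawn, the tert-butyl group on C7 stands on the same side of C1-C7 as C5, and the methyl group on C7 stands on the same side as the methyl group on C1.

The energies are electronic, in the gas phase; each reaction energy is taken between the reactant and the product, each at its lowest located minimum; the geometries come from B3LYP-D3(BJ)/def2-SVP and stay the same at both levels.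

From B3LYP-D3(BJ)/def2-SVP to B3LYP-D3(BJ)/def2-TZVP this step's reaction energy goes from 7.8 kcal/mol to 5.1 kcal/mol, a shift of -2.7 kcal/mol.

Over 919 counted steps of this class, the median shift is -1.8 kcal/mol, with eight of ten between -2.9 kcal/mol and -0.7 kcal/mol; among those counted, this step lies inside that span.

With a further step of this class in hand, the estimate of the reaction energy at B3LYP-D3(BJ)/def2-TZVP is the value at B3LYP-D3(BJ)/def2-SVP less 1.8 kcal/mol, usually to within 1.1 kcal/mol, as far as that span reaches from the median; that margin is on the change of level alone.

Applied to this step, the rule turns 7.8 kcal/mol into 6.0 kcal/mol (less 1.8 kcal/mol); the value computed at B3LYP-D3(BJ)/def2-TZVP is 5.1 kcal/mol, a gap of 0.9 kcal/mol, inside the margin.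

How often such an estimate holds was counted on some computed cases of the class; for further cases it may hold less often.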